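Before any barrier is quoted, I want to know what is reacting. The reactant `c1ccc([C:8](/[CH:5]=[CH:3]\[CH:1]=[CH2:6])=[CH2:4])nc1` is a chain of six carbons carrying three double bonds, from the methylene end C6 through C1, C3, C5 and C8 to the methylene end C4. A pyridyl ring sits on C8, joined through the ring carbon next to nitrogen; the remaining chain atoms carry only hydrogen. The product `c1ccc([C:8]2=[CH:5][CH:3]=[CH:1][CH2:6][CH2:4]2)nc1` is a six-membered carbon ring with the pyridyl group still on C8. Reading one drawing against the other: C6-C4 forms. C6-C1 drops to a single bond, C3-C5 drops to a single bond, and C8-C4 drops to a single bond. C1-C3 rises to a double bond, and C5-C8 rises to a double bond.

How high is the saddle point of this ring closure, and what exactly does a quoted height refer to? A convention has to be fixed beforehand: the level is ωB97M-V/def2-TZVP//B3LYP-D3(BJ)/def2-SVP in the gas phase and the energies are given in electronic energy, unless something else is named; a barrier is counted from the reactant at its lowest located minimum. Under that convention the calculation finds a barrier in electronic energy above the reactant at its lowest located minimum at ωB97M-V/def2-TZVP//B3LYP-D3(BJ)/def2-SVP in the gas phase that comes to 27.0 kcal/mol.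

What does the picture become once the nuclei are allowed to vibrate? Zero-point energy is the vibrational energy that a molecule keeps even in its lowest vibrational state. With that term included, going from electronic energy to electronic energy with zero-point energy at B3LYP-D3(BJ)/def2-SVP in the gas phase moves the barrier, counted from the reactant at its lowest located minimum, by 0.0 kcal/mol, which counts as about the same. What about thermal contributions? Here going from electronic energy to enthalpy at B3LYP-D3(BJ)/def2-SVP in the gas phase moves the barrier, counted from the reactant at its lowest located minimum, by 0.7 kcal/mol, which counts as about the same, and the optimised structures yield a barrier in enthalpy above the reactant at its lowest located minimum at ωB97M-V/def2-TZVP//B3LYP-D3(BJ)/def2-SVP in the gas phase that comes to 26.3 kcal/mol. The next kind to ask about is the free energy, for which the frequencies lead to a barrier in free energy (harmonic, 1 atm) above the reactant at its lowest located minimum at ωB97M-V/def2-TZVP//B3LYP-D3(BJ)/def2-SVP in the gas phase that comes to 27.9 kcal/mol. Does the handling of the low modes matter? With that treatment, going from electronic energy to free energy (low modes after Grimme, 1 atm) at B3LYP-D3(BJ)/def2-SVP in the gas phase moves the barrier, counted from the reactant at its lowest located minimum, by 0.6 kcal/mol, which counts as about the same.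

From where is the count taken? There is one reacting molecule, yet the path from the saddle point ends in a minimum of its own on the reactant side. Counted from there, the same saddle point shows a barrier in electronic energy above the minimum at the reactant end of the path at ωB97M-V/def2-TZVP//B3LYP-D3(BJ)/def2-SVP in the gas phase that comes to 22.7 kcal/mol.

One question remains: which number results when the standard state is changed as well? Returning to the reactant at its lowest located minimum, the computed result is a barrier in free energy (low modes after Grimme, 1 M) above the reactant at its lowest located minimum at ωB97M-V/def2-TZVP//B3LYP-D3(BJ)/def2-SVP in the gas phase that comes to 27.7 kcal/mol.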